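`CCC[C@@H]1C[C@:9]2(C)[N:2]=[CH:4][C@H:5]1[N:8]=[N:7]2`

Start with what hangs on the atoms that react. C9 is a carbon with four neighbours and no hydrogen: it carries a methyl group and is bonded to N2, to N7 and to a ring methylene. C5 keeps one hydrogen and is bonded to C4, to N8 and to the ring carbon that bears the propyl group. C4 carries one hydrogen and has a double bond to N2. Three bridges of two atoms each join C9 and C5: the pair N7 and N8 with a double bond between them, the pair N2 and C4 with a double bond between them, and the saturated pair made up of the methylene and the propyl-bearing carbon.

The step as drawn is `CCC[C@@H]1C[C@:9]2(C)[N:2]=[CH:4][C@H:5]1[N:8]=[N:7]2>>CCC[C@@H]1C[C:9](C)=[N:2][CH:4]=[CH:5]1.[N:8]#[N:7]`. As drawn, from left to right, this step is a retro-Diels-Alder loss of dinitrogen from the bicyclic adduct of an azine and an alkene.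

Reading the two sides against each other, C9-N7 and N8-C5 break, and N7 and N8 leave as dinitrogen, `N#N`. C9-N2 rises to a double bond, C5-C4 rises to a double bond, N7-N8 rises to a triple bond, and C4-N2 drops to a single bond. What stays behind is the ring `CCC[C@H]1[CH:5]=[CH:4][N:2]=[C:9](C)C1`, with the methyl group still on C9 and the propyl group still on its own carbon.

From the groups on C9 and C5 one would expect the two breaking bonds to part unevenly. The forecaster reasoned that the alkyl groups on C9 would ease the electron deficiency growing there as C9-N7 stretched, and that the lone pair on N2 would help as well. The forecaster judged that the new double bond between C4 and C5 would help less at the transition state than the new double bond at C9. It concluded that C9-N7 should run ahead of N8-C5. The forecaster pictured both bonds parting in one continuous motion, through a single transition state with no intermediate. The forecaster assumed that the products would be much more stable than the reactant, so the transition state should come early. The forecaster guessed a barrier height from that same drive toward products and from other cyclic azo compounds.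

Now to the path itself. Barriers are counted from the minimum at the reactant end of the path; unless something else is named they are given in electronic energy, in the gas phase, at B3LYP-D3(BJ)/def2-SVP. By bond order is meant the Wiberg bond order in the IAO basis, by charge the IAO charge.

Along the path from the reactant end, the lengths to watch are C9-N7 and N8-C5, drawn as ordinary single bonds in the reactant. At 25% of the stretch of the path in which the bonds change the electronic energy at B3LYP-D3(BJ)/def2-SVP in the gas phase is 7.2 kcal/mol above the minimum at the reactant end of the path, with C9-N7 at 1.80 Å (bond order 0.58), N8-C5 at 1.82 Å (0.59).

Where on this stretch is the crest? The transition state comes at 26% of the stretch of the path in which the bonds change. The blind forecast that the transition state would be early holds: judged by how far the bond changes have come, the transition state is early.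

How high is that crest? The calculation gives a 7.3 kcal/mol barrier in electronic energy above the minimum at the reactant end of the path at B3LYP-D3(BJ)/def2-SVP in the gas phase, set beside a 10.8 kcal/mol barrier in electronic energy above the minimum at the reactant end of the path at ωB97M-V/def2-TZVP//B3LYP-D3(BJ)/def2-SVP in the gas phase. On height, the blind forecast of 26.0 kcal/mol for the barrier in electronic energy above the minimum at the reactant end of the path at B3LYP-D3(BJ)/def2-SVP in the gas phase lies 18.7 kcal/mol over the calculated value.

Do the two breaking bonds go one after the other, or side by side? C9-N7 is half changed at 34% of the stretch of the path in which the bonds change, and N8-C5 is half changed at 34% of that stretch. N8-C5 and C9-N7 are about equally far along at the transition state. As to the sequence, the blind forecast that C9-N7 would change before N8-C5 along the path does not hold: along the path N8-C5 and C9-N7 change together. The forecast that the path would run in one stage holds: along the path the bonds change in one stage.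

Beyond the crest, the same two bonds and the energy are again the things to read. At 49% of the stretch of the path in which the bonds change the electronic energy at B3LYP-D3(BJ)/def2-SVP in the gas phase is 0.3 kcal/mol above the minimum at the reactant end of the path, with C9-N7 at 2.04 Å (bond order 0.27), N8-C5 at 2.06 Å (0.28). The point at 49% of that stretch is not the path's end: its energy stands 34.0 kcal/mol above the minimum at the product end of the path. For the step as drawn, the calculation has a -33.7 kcal/mol reaction energy in electronic energy between the minima at the two ends of the path at B3LYP-D3(BJ)/def2-SVP in the gas phase.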